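How far apart do the two kinds of energy put the barrier of a step like this one, and what margin do I keep on a further reaction of its class?

Let us take the structures as drawn, beginning with what sits at the reacting atoms. The reactant is `COC[C@@H:1](C)[c:2]1[n:5][o:6][c:7](=O)[o:3]1`, and it has a five-membered ring. The ring atoms run C2, N5, O6, C7, O3 and back to C2. C2 stands between N5 and O3 and carries the side chain that starts at C1. C1 is a stereocentre: beside its link to C2 it bears a hydrogen, a methyl group and a methoxymethyl group. C7 stands between the two ring oxygens, O6 and O3, and bears a carbonyl oxygen outside the ring. N5 has two neighbours, C2 and O6, and nothing else on it.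

The whole step is drawn as `COC[C@@H:1](C)[c:2]1[n:5][o:6][c:7](=O)[o:3]1>>COC[C@@H:1](C)[N:5]=[C:2]=[O:3].O=[C:7]=[O:6]`.

The step drawn here, read from left to right, is a loss of carbon dioxide from a dioxazolone to an isocyanate (the Lossen type).

One molecule stands on the left and two on the right, `COC[C@@H:1](C)[N:5]=[C:2]=[O:3]` and `O=[C:7]=[O:6]`. Three bonds break: N5-O6 breaks, C7-O3 breaks and C1-C2 breaks. One bond forms: C1-N5 is the new bond, and it joins the side chain to nitrogen. Neither product has a ring. C2-O3 rises to a double bond, and O6-C7 rises to a double bond. C2 now bears no carbon and stands between N5 and O3 in the isocyanate group. C7 now stands between O6 and its carbonyl oxygen in carbon dioxide. C1 keeps its hydrogen, its methyl group and its methoxymethyl group, and its drawn stereo mark stands unchanged, with N5 in the place of C2.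

In this class one molecule passes through the saddle point; level, geometries and harmonic frequencies: B3LYP-D3(BJ)/def2-SVP; an ideal gas, 298.15 K, 1 atm; barriers count from the reactant at its lowest located minimum. From electronic to Gibbs free energy a barrier adds three changes: zero-point energy, thermal enthalpy, and entropy times minus the temperature. A correction of -3.7 kcal/mol leads from 38.2 kcal/mol in electronic energy to 34.5 kcal/mol in free energy. The entropy term alone comes to -1.3 kcal/mol: a single molecule keeps its translation and nearly all its rotation on the way to the saddle point. 233 reactions counted for the class: a median correction of -4.2 kcal/mol, four in five between -4.8 kcal/mol and -3.7 kcal/mol; here it lies at the upper end of that range. What to try on a further reaction of the class: take off 4.2 kcal/mol, allow a margin of 0.6 kcal/mol; at least four cases in five stayed inside that. What the median correction gives here, 34.0 kcal/mol, misses the computed 34.5 kcal/mol by 0.5 kcal/mol: inside the margin.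

How often such an estimate holds was counted on some computed cases of the class; for further cases it may hold less often.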